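The groups at the reacting atoms can be read straight off the drawing, `[H]/N=C(\N)[NH:6][O:2][CH:8](C)C>>[H]/N=C(\N)[N@@H+:6]([O-:2])[CH:8](C)C`: C8 is the methine carbon of an isopropyl group, with two methyl groups and one hydrogen on it, and it is bonded to O2; O2 is bonded to N6; N6 holds one hydrogen and a carbon that also bears an imino group and an amino group. A carbon-nitrogen bond forms and a carbon-oxygen bond breaks: this step and the other members of its class, steps that start from one molecule, taken from two public data sets and computed anew, share this pattern of bonds. In the steps of one class the same bonds change and the same ones share an atom; the members have at most 10 non-hydrogen atoms. The reactant `[H]/N=C(\N)[NH:6][O:2][CH:8](C)C` is an open chain with no ring, and every atom in it is formally neutral. The imino nitrogen is drawn with one hydrogen and the amino nitrogen with two. In this step C8-O2 breaks and C8-N6 forms, and the isopropyl group ends up on the neighbouring atom. The product `[H]/N=C(\N)[N@@H+:6]([O-:2])[CH:8](C)C` has N6 with four bonds, to its hydrogen, O2, C8 and the carbon of the imino and amino groups, and a formal positive charge. O2 now has one bond and a formal negative charge, and the molecule is neutral overall. N6 is drawn as a stereocentre with a defined handedness. On geometries from B3LYP-D3(BJ)/def2-SVP throughout: electronic energies in the gas phase, with barriers from the minimum at the reactant end of the path. This step's barrier reads 71.8 kcal/mol at M06-2X/def2-TZVP and 68.4 kcal/mol at ωB97M-V/def2-TZVP, a move by -3.4 kcal/mol. Of its class 120 steps are computed alike: for them that move has a median of -2.3 kcal/mol, and eight of ten lie between -3.1 kcal/mol and -0.2 kcal/mol: this step lies under the lower end of that span. Take the barrier at M06-2X/def2-TZVP of a next step computed alike and add the median of its class; the barrier at ωB97M-V/def2-TZVP should lie within 2.1 kcal/mol of that: in the class itself that held for eight of ten or more of the steps. Left as it stands, this step's 71.8 kcal/mol at M06-2X/def2-TZVP lies 3.4 kcal/mol from its barrier at ωB97M-V/def2-TZVP; once the median is added the distance is 1.1 kcal/mol (the sum: 69.5 kcal/mol): within the allowance; the allowance is the greater distance from the median to an end of the span, so a step past the end nearer the median may still lie within it. The 120 steps counted include this step.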